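Let us put the two partners on the board and see what sits on the reacting atoms. The diene is `C[Si](C)(C)O[C:9]([CH:1]=[CH2:8])=[CH2:7]`: C9 carries the trimethylsilyloxy group and is joined to the methylene end C7 and to C1, and C1 is joined to the methylene end C8. The aldehyde is `FC(F)[CH:4]=[O:3]`: C4 carries the difluoromethyl group and one hydrogen, and is double bonded to O3.

Now the fork. We can join the partners as `C[Si](C)(C)O[C:9]([CH:1]=[CH2:8])=[CH2:7].FC(F)[CH:4]=[O:3]>>C[Si](C)(C)O[C:9]1=[CH:1][CH2:8][O:3][C@H:4](C(F)F)[CH2:7]1`, the meta pairing, where C7-C4 forms and C8-O3 forms. Or we can join them as `C[Si](C)(C)O[C:9]([CH:1]=[CH2:8])=[CH2:7].FC(F)[CH:4]=[O:3]>>C[Si](C)(C)O[C:9]1=[CH:1][CH2:8][C@H:4](C(F)F)[O:3][CH2:7]1`, the para pairing, where C8-C4 forms and C7-O3 forms. Either way the reacting atoms form a ring of six, C4-O3, C7-C9 and C1-C8 drop to single bonds, and C9-C1 gains double-bond character. Each pairing goes by two names, endo and exo, with the same bonds under both names. That gives us four paths: endo meta, endo para, exo meta and exo para.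

Before we touch a number, let us hear what a forecaster would say from the structures alone. The forecaster reasoned that the oxygen on C9 would make C7 the nucleophilic end of the diene. It reasoned that the difluoromethyl group would pull electron density from C4 and make that carbon a keener electrophile. The forecaster expected that the best match would join C7 to C4 and C8 to O3. The forecaster argued that the para pairing would fight the polarization of both partners and would lie appreciably higher. The forecaster thought that the difluoromethyl group would offer no electronic gain in the endo arrangement and would meet repulsion from the diene there. It expected exo to lie below endo in each pair, and it judged that the regiochemical preference would outweigh the endo-exo difference. The forecaster expected that the barriers would rise from exo meta through endo meta and exo para to endo para.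

The level is ωB97M-V/def2-TZVP//B3LYP-D3(BJ)/def2-SVP in the gas phase, the energies are given in electronic energy and a barrier is counted from the separated molecules, unless something else is named. The blind forecast that the barriers would rise in the order the exo meta path, the endo meta path, the exo para path and the endo para path holds: in rising order of the barrier in electronic energy above the separated molecules at ωB97M-V/def2-TZVP//B3LYP-D3(BJ)/def2-SVP in the gas phase: the exo meta path, 14.2 kcal/mol; the endo meta path, 15.8 kcal/mol; the exo para path, 20.8 kcal/mol; the endo para path, 22.0 kcal/mol.

Now we go to the saddle points. By bond order is meant the Wiberg bond order in the IAO basis, at B3LYP-D3(BJ)/def2-SVP. With that on the board, we ask how far each forming bond has come, taking the paths in turn. C7-C4 stands at 53% of its change in bond order at the transition state of the endo meta path, and C8-O3 stands at 21% of its change in bond order. The two forming bonds have made 37% of their change in bond order on average, and we read a synchronicity of 0.57 at the transition state of the endo meta path.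

The endo para saddle point is next. C8-C4 stands at 49% of its change in bond order at the transition state of the endo para path, and C7-O3 stands at 33% of its change in bond order. The two forming bonds have made 41% of their change in bond order on average, and we read a synchronicity of 0.80 at the transition state of the endo para path.

We turn to the exo meta saddle point. C7-C4 stands at 56% of its change in bond order at the transition state of the exo meta path, and C8-O3 stands at 19% of its change in bond order. The two forming bonds have made 38% of their change in bond order on average, and we read a synchronicity of 0.52 at the transition state of the exo meta path.

That leaves the exo para saddle point. C8-C4 stands at 47% of its change in bond order at the transition state of the exo para path, and C7-O3 stands at 34% of its change in bond order. The two forming bonds have made 41% of their change in bond order on average, and we read a synchronicity of 0.83 at the transition state of the exo para path.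

Now we set the two paths that share their bonds side by side: the exo meta path is favoured over the endo meta path, of the paths computed. In the calculation, the barrier in electronic energy above the separated molecules at ωB97M-V/def2-TZVP//B3LYP-D3(BJ)/def2-SVP in the gas phase of the endo meta path lies 1.6 kcal/mol above that of the exo meta path. Across the two pairings, the barrier in electronic energy above the separated molecules at ωB97M-V/def2-TZVP//B3LYP-D3(BJ)/def2-SVP in the gas phase of the exo para path lies 6.6 kcal/mol above that of the exo meta path. The series as a whole spans a range of 7.8 kcal/mol between the lowest and the highest value of the barrier in electronic energy above the separated molecules at ωB97M-V/def2-TZVP//B3LYP-D3(BJ)/def2-SVP in the gas phase in the series.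

What about the products of these paths? Turning to them, in rising order of the reaction energy in electronic energy between the separate, relaxed molecules of the two sides at ωB97M-V/def2-TZVP//B3LYP-D3(BJ)/def2-SVP in the gas phase: the endo meta path, -32.5 kcal/mol, and the exo meta path, -32.5 kcal/mol, and the endo para path, -32.2 kcal/mol, and the exo para path, -32.2 kcal/mol, about the same.

One question remains: where on its path does each saddle point stand? In the calculation, the transition state of the endo meta path is early, and the transition state of the endo para path is central. Of the exo pair, the transition state of the exo meta path is early, and the transition state of the exo para path is central.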